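Question: which bonds change in the step `COC(OC)/[C:3](C)=[S+:5]/[O-:7].FC(F)(F)[C:2]#[CH:1]>>COC(OC)[C@:3]1(C)[S:5][O:7][CH:1]=[C:2]1C(F)(F)F`, and what barrier does the calculation give for it?

In the sulfine `COC(OC)/[C:3](C)=[S+:5]/[O-:7]`, C3 carries a methyl group and a dimethoxymethyl group and is doubly bonded to S5; S5 bears the formal positive charge and is singly bonded to O7, which bears the formal negative charge. In the alkyne `[CH:1]#[C:2]C(F)(F)F`, the triple bond C2-C1 stands at the end of the chain: C1 carries a hydrogen atom and C2 carries the trifluoromethyl group. The step drawn here, read from left to right, is a 1,3-dipolar cycloaddition of a sulfine (a thiocarbonyl oxide) to an alkyne.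

Two bonds form, each joining one end of the three-atom unit C3, S5, O7 to one alkyne carbon. C3, the carbon end of that unit, bonds to C2, the alkyne carbon with the trifluoromethyl group, and C3-C2 is a new carbon-carbon bond. O7, the oxygen end, bonds to C1, the alkyne carbon with the hydrogen atom, and O7-C1 is a new carbon-oxygen bond. C3-S5 drops to a single bond. C2-C1, a triple bond in the alkyne, is drawn as a double bond in the product. The reacting atoms C1, C2, C3, S5 and O7 form a ring of five atoms at the saddle point.

The product `COC(OC)[C@:3]1(C)[S:5][O:7][CH:1]=[C:2]1C(F)(F)F` has a new five-membered ring that holds one sulfur atom, one oxygen atom and three carbon atoms, and the formal charges of the sulfine are gone. C3 is drawn as a stereocentre.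

Gas phase, electronic energies, barriers from the separated molecules; the geometries come from B3LYP-D3(BJ)/def2-SVP. The barrier of this step: 7.8 kcal/mol at B3LYP-D3(BJ)/def2-SVP; 19.1 kcal/mol at ωB97M-V/def2-TZVP; the move, +11.3 kcal/mol. For that change the class's median is +10.6 kcal/mol over 511 steps computed alike; eight of ten lie between +9.5 kcal/mol and +11.7 kcal/mol; this step lies inside that span. What to allow for on a next step of this class computed alike: 1.1 kcal/mol around the barrier at B3LYP-D3(BJ)/def2-SVP with the class's median added, as in eight of ten or more of these steps. Held against this step: the sum, 18.4 kcal/mol, lies 0.7 kcal/mol from the barrier at ωB97M-V/def2-TZVP, 19.1 kcal/mol: inside the allowance.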